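Here is the step as drawn: `COc1cc2c(c(OC)c1OC)[C@H]1Cc3cc(OC)[c:7](OC(C)=O)[cH:1][c:6]3[C@@H](CC2)N1Cc1ccccc1.[CH3:4]>>COC1=CC2=[C:6]([C@H]3CCc4cc(OC)c(OC)c(OC)c4[C@@H](C2)N3Cc2ccccc2)[C@H:1]([CH3:4])[C:7]1OC(C)=O`.

The forecaster thought of a trade on first seeing these structures: the ring would give up its aromatic character for a new carbon-carbon sigma bond. It reasoned that the transition state should come early. The forecaster judged that methyl addition to a plain benzene ring would be the yardstick for the barrier, and that the substituents should change it only slightly. It reasoned that the unpaired electron would spread over C7, C6 and the ring carbon para to C1. The forecaster thought the acetoxy group on C7 and the alkyl group on C6 would give mild stabilisation. It expected small direct help from the methoxy group. The forecaster reasoned that extra electron density from that group would do nothing to favour a slightly nucleophilic radical. It expected a minor penalty from the two substituents beside C1, given the small size of the incoming methyl group. The forecaster argued that dispersion contact with the large substrate should lower the transition state somewhat. It settled on a barrier figure from these points. The forecaster expected the forming C1-C4 bond to stay long at the saddle point, since that state should come early.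

The change drawn is an attack of a small carbon radical at a ring carbon of a six-membered aromatic ring.

Both geometries and energies were computed with a neural network potential, OrbMol v2.

On energies, the measure is gas-phase electronic energy, from the separated molecules.

The calculation puts this step at a barrier of 8.8 kcal/mol. The blind guess of 7.5 kcal/mol for the barrier lies 1.3 kcal/mol under the calculated value. One initial conformer underlies the barrier.

The step as a whole has a reaction energy that comes to -15.9 kcal/mol between the isolated, relaxed molecules of the two sides.

Now for the geometry. Around C1, the picture opens with C1-C7 at 1.37 Å at the path's reactant end and a C6-C1 distance of 1.39 Å at the start of the path. Beside these stand a C1-C7 distance of 1.40 Å in the transition structure and a C6-C1 distance of 1.42 Å at the saddle. Next come a C1-C7 distance of 1.49 Å at the end of the path, a C6-C1 distance of 1.50 Å in the path's last minimum and a C1-C4 distance of 1.55 Å in the path's last minimum. The forming bond comes out at a C1-C4 distance of 2.15 Å in the transition structure. The forecast of 2.31 Å for C1-C4 is 0.16 Å longer than the calculated value. The potential imitates ωB97M-V/def2-TZVPD. The energy of the separated reactants was raised by four tenths of a kcal/mol, to match DFT on related steps.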